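`C=C(N(C)C)/[CH:5]=[CH:3]\[CH:1]=[CH:7]/[CH3:2]`

Notes to self, reading the structures first. C5, the carbon that receives H2, carries a neighbouring carbon that bears the dimethylamino group and a methylene end. C2, the carbon that gives up H2, is a methyl carbon on the far end of the chain, bonded to C7. Between them run C3 and C1, with double bonds drawn at C5-C3 and C1-C7.

The step as drawn: `C=C(N(C)C)/[CH:5]=[CH:3]\[CH:1]=[CH:7]/[CH3:2]>>C=C(N(C)C)[CH2:5]/[CH:3]=[CH:1]\[CH:7]=[CH2:2]`

H2-C2 breaks and H2-C5 forms. C2-C7 rises to a double bond, and so does C1-C3. C7-C1 drops to a single bond, and so does C3-C5.

The step drawn here, read from left to right, is a [1,5]-sigmatropic hydrogen shift.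

Now the forecast from the structures alone. The forecaster reasoned that the dimethylamino group should ease the step somewhat. It reasoned that the saturated C5 in the product would break the conjugation into two separate pieces. The forecaster judged that a terminal methylene at C2 would be less stabilized than the internal double bond of the reactant. Both effects should put the product above the reactant in energy. The forecaster thought that an endothermic step would have a later transition state and a raised barrier, and that this would roughly offset the help from the amino group.

Convention before any energy: unless something else is named, barriers are counted from the reactant at its lowest located minimum and given in electronic energy, in the gas phase, at ωB97M-V/def2-TZVP//B3LYP-D3(BJ)/def2-SVP.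

Start with the bare saddle point, which sits at a 40.9 kcal/mol barrier above the reactant at its lowest located minimum, in electronic energy at ωB97M-V/def2-TZVP//B3LYP-D3(BJ)/def2-SVP in the gas phase. The blind forecast of 35.0 kcal/mol for the barrier in electronic energy above the reactant at its lowest located minimum at ωB97M-V/def2-TZVP//B3LYP-D3(BJ)/def2-SVP in the gas phase turned out 5.9 kcal/mol too low.

Now up the ladder of energy kinds. Zero-point energy comes first, with a 38.1 kcal/mol barrier above the reactant at its lowest located minimum, in electronic energy with zero-point energy at ωB97M-V/def2-TZVP//B3LYP-D3(BJ)/def2-SVP in the gas phase. Enthalpy is the next rung, at a 37.2 kcal/mol barrier above the reactant at its lowest located minimum, in enthalpy at ωB97M-V/def2-TZVP//B3LYP-D3(BJ)/def2-SVP in the gas phase. Free energy follows, with a 39.5 kcal/mol barrier above the reactant at its lowest located minimum, in free energy (harmonic, 1 atm) at ωB97M-V/def2-TZVP//B3LYP-D3(BJ)/def2-SVP in the gas phase.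

For my own memory: the low-mode treatment after Grimme places each vibration's entropy between that of a harmonic oscillator and that of a free rotor, closer to the rotor the softer the vibration, while zero-point energy and enthalpy stay harmonic. With that treatment the saddle point stands at a 39.2 kcal/mol barrier above the reactant at its lowest located minimum, in free energy (low modes after Grimme, 1 atm) at ωB97M-V/def2-TZVP//B3LYP-D3(BJ)/def2-SVP in the gas phase.

The standard state is the remaining switch. The harmonic case carries a 39.5 kcal/mol barrier above the reactant at its lowest located minimum, in free energy (harmonic, 1 M) at ωB97M-V/def2-TZVP//B3LYP-D3(BJ)/def2-SVP in the gas phase. The low-mode case carries a 39.2 kcal/mol barrier above the reactant at its lowest located minimum, in free energy (low modes after Grimme, 1 M) at ωB97M-V/def2-TZVP//B3LYP-D3(BJ)/def2-SVP in the gas phase.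

Now where the step leads. The step ends with a 2.8 kcal/mol reaction energy between the reactant and the product, each at its lowest located minimum, in electronic energy at ωB97M-V/def2-TZVP//B3LYP-D3(BJ)/def2-SVP in the gas phase. The blind forecast of 9.0 kcal/mol for the reaction energy in electronic energy between the reactant and the product, each at its lowest located minimum at ωB97M-V/def2-TZVP//B3LYP-D3(BJ)/def2-SVP in the gas phase turned out 6.2 kcal/mol too high. The path has a 1.9 kcal/mol reaction energy between the minima at the two ends of the path, in electronic energy at ωB97M-V/def2-TZVP//B3LYP-D3(BJ)/def2-SVP in the gas phase. The path also has a 3.8 kcal/mol reaction energy between the minima at the two ends of the path, in electronic energy at B3LYP-D3(BJ)/def2-SVP in the gas phase.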